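The bonds to be made and broken can be read from the reaction `Clc1ccc(/[CH:3]=[S+:7]/[O-:6])cc1.OC[C:2]#[CH:8]>>OC[C:2]1=[CH:8][C@H:3](c2ccc(Cl)cc2)[S:7][O:6]1`: C3-C8 and O6-C2 form, and no bond breaks outright. The left side holds two molecules. One of them, `Clc1ccc(/[CH:3]=[S+:7]/[O-:6])cc1`, has a chain of three reacting atoms: C3 is double-bonded to S7, S7 is singly bonded to O6, and the formal charges stand as a plus on S7 and a minus on O6. The other, `OC[C:2]#[CH:8]`, is a terminal alkyne in which C8 and C2 share a triple bond. The right side, `OC[C:2]1=[CH:8][C@H:3](c2ccc(Cl)cc2)[S:7][O:6]1`, is a single neutral molecule with a ring of five atoms, running C2, C8, C3, S7, O6 and back to C2. The step drawn here, read from left to right, is a 1,3-dipolar cycloaddition of a sulfine (a thiocarbonyl oxide) to an alkyne.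

In the sulfine, C3 bears one hydrogen and a phenyl ring with a chlorine atom in the para position. S7 and O6 bear no further groups. In the alkyne, C8 is the terminal carbon and bears one hydrogen, while C2 bears a hydroxymethyl group, whose hydroxyl oxygen takes no part in the bond changes as drawn. The new bond C3-C8 therefore joins the aryl-bearing carbon of the sulfine to the hydrogen-bearing carbon of the alkyne. The new bond O6-C2 joins the sulfine oxygen to the carbon that carries the hydroxymethyl group. C3-S7 drops to a single bond. C8-C2 is drawn as a triple bond in the alkyne and as a double bond in the ring. O6-S7 is drawn as a single bond on both sides. In the ring, the aryl group stands on C3 and the hydroxymethyl group on C2, and C8, with its hydrogen, lies between these two carbons. S7 and O6 carry no formal charge as drawn on the right. C3 now bears four different groups, namely hydrogen, the aryl group, S7 and C8, and the product is drawn with one configuration at this centre. At the saddle point, the five atoms C3, S7, O6, C2 and C8 form the ring of reacting atoms.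

At B3LYP-D3(BJ)/def2-SVP in the gas phase: electronic energies, counted from the complex of the two partners; a bond's progress is the share made of its change in Wiberg bond order between the path's two ends. 15.6 kcal/mol is the barrier, -51.6 kcal/mol the reaction energy. At the saddle point C3-C8 measures 2.05 Å (bond order 0.43) and O6-C2 measures 2.36 Å (bond order 0.23). On the mean the two forming bonds have come 32% of their way at the saddle point; the 405 steps of its class computed alike show a median of 30%, eight of ten between 28% and 31%: this step lies at the upper edge of that span, within a point of its end. These steps split at their median reaction energy, -57.5 kcal/mol: the more downhill half has its saddle points at a median of 29%, the other half at 30%: within a point of each other: in this class the two halves do not part; this step is of the less downhill half. Three classes computed alike, in the order of their median reaction energies, each with that median and with the median of how far the bonds have come at its saddle points: this step's own class, 405 steps: -57.5 kcal/mol, 30%; 53 steps of the kind a [2+2] cycloaddition of a ketene with an alkene to a cyclobutanone: -28.4 kcal/mol, 41%; 42 steps of the kind a Chugaev elimination: +2.6 kcal/mol, 45%. Within 2 points of the median of this step's class: there lie eight of ten or more of its steps, and so much a next step of the class has to allow for. The def2-SVP basis is too small for the bonds of oxidised sulfur. With the geometries unchanged, a better level, ωB97M-V/def2-TZVP, gives this step a barrier of 21.9 kcal/mol and a reaction energy of -46.6 kcal/mol. At ωB97M-V/def2-TZVP the median reaction energy for this step's class would be about -50 kcal/mol in place of -57.5 kcal/mol.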